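The terminal alkyne `C[C:2]#[CH:9]` carries a methyl group on C2 and a hydrogen on C9. Its partner `C1CC1[S:7][OH:6]` has a cyclopropyl group on S7, and S7 is bonded to O6, which bears H6. The reaction as drawn is `C[C:2]#[CH:9].C1CC1[S:7][OH:6]>>C/[CH:2]=[CH:9]/[S@:7](C1CC1)=[O:6]`: C2-H6 forms, C9-S7 forms and O6-H6 breaks, all in the same step, and C2-C9 goes from a triple to a double bond while O6-S7 goes from a single to a double bond. The tert-butyl member starts from the same alkyne and from `CC(C)(C)[S:7][OH:6]`, and its reaction is `C[C:2]#[CH:9].CC(C)(C)[S:7][OH:6]>>CC(C)(C)[S@:7](/[CH:9]=[CH:2]/C)=[O:6]`. The two reactions differ in one thing, the group on S7. That group stands directly on an atom that gains a bond, O6 is the neighbour of S7, and H6 sits on O6.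

What does this exchange do to the barrier? And does it reach the transition state, at the bond on S7 itself, at O6-H6 beside it, and at C2-H6 on the alkyne side?

The setting, unless another is named: electronic energy, ωB97M-V/def2-TZVP//B3LYP-D3(BJ)/def2-SVP, the gas phase, with a barrier measured from the separated molecules. In the calculation, going from the cyclopropyl member to the tert-butyl member lowers the barrier in electronic energy above the separated molecules at ωB97M-V/def2-TZVP//B3LYP-D3(BJ)/def2-SVP in the gas phase by 1.3 kcal/mol, from 19.0 kcal/mol to 17.7 kcal/mol.

The next matter is the transition state of each member. Bond orders are Wiberg bond orders in the IAO basis, at B3LYP-D3(BJ)/def2-SVP. How long is C9-S7, the bond on the changed atom, in each member? How long is O6-H6, and how long is C2-H6? How evenly do the three bonds change? Set side by side, the two members are about the same in the C2-H6 distance, the C9-S7 distance, the O6-H6 distance, the mean share of their change in bond order that the three forming and breaking bonds have made and the synchronicity, all at the transition state.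

The two bonds to H6 can also be compared within each member. Here at the transition state of the cyclopropyl member, O6-H6 and C2-H6 are about equally far along, and O6-H6 and C2-H6 are about equally far along at the transition state of the tert-butyl member. Where on the path do these structures stand? The transition state is early in both members.

The products are `C/[CH:2]=[CH:9]/[S@@:7](=[O:6])C1CC1` and `C/[CH:2]=[CH:9]/[S@:7](=[O:6])C(C)(C)C`, in which S7 bears O6, its own group and the alkene carbon C9, and H6 has arrived on C2. How much energy separates these products from the starting molecules? The reaction energy in electronic energy between the separate, relaxed molecules of the two sides at ωB97M-V/def2-TZVP//B3LYP-D3(BJ)/def2-SVP in the gas phase for the cyclopropyl member, -29.3 kcal/mol, and that for the tert-butyl member, -29.9 kcal/mol, are about the same.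

One question remains: how far does the effect on the barrier hang on the level of theory? The barrier in electronic energy above the separated molecules at B3LYP-D3(BJ)/def2-SVP in the gas phase for the cyclopropyl member, 11.8 kcal/mol, and that for the tert-butyl member, 11.5 kcal/mol, are about the same.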